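In `O=C[C:3]1=[CH:2][C@H:5](c2ccccc2)[N:4]=[N:7][CH2:1]1>>O=C[C:3](/[CH:2]=[CH:5]\c1ccccc1)=[CH2:1].[N:4]#[N:7]`, a phenyl group and one hydrogen sit on C5, and two hydrogens sit on C1; C5 is bonded to N4 and C1 to N7. An aldehyde group stands on C3, the ring carbon next to C1, and C2, with one hydrogen, lies between C3 and C5. The reactant is a six-membered ring of four carbon atoms and two nitrogen atoms, holding one carbon-carbon double bond and one nitrogen-nitrogen double bond. In the reaction C5-N4 and C1-N7 break, which removes the ring and releases the two nitrogen atoms as dinitrogen, a separate molecule in which N7-N4 rises to a triple bond. The carbon skeleton leaves as an open-chain diene, in which C5-C2 rises to a double bond, C3-C1 rises to a double bond and C2-C3 drops to a single bond. C1 is now a methylene end, and C5 bears its phenyl group on the same side of the new double bond as C3.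

As drawn, this reaction is a retro-Diels-Alder loss of dinitrogen from a 3,6-dihydropyridazine to a diene; a card (a summary in numbers, counted over reactions of one class) of that class is counted over 48 such reactions that we have computed ourselves; these reactions all start from a 3,6-dihydropyridazine with groups beside nitrogen and on the double bond; the card takes, of each reaction, the path that forms the new stereogenic double bond in the (Z) form. A barrier counts from the minimum at the reactant end of the path; all energies are electronic, at ωB97M-V/def2-TZVP//B3LYP-D3(BJ)/def2-SVP in the gas phase. Eight of ten barriers of the card lie between 11.0 kcal/mol and 16.7 kcal/mol; the median is 14.0 kcal/mol. The card's test on itself: each member is left out in turn and given the median of the others; the mean absolute error is 2.1 kcal/mol, and 40% of the estimates lie within two kcal/mol. For this reaction the estimate, the median of the other members, is 14.0 kcal/mol. Computed for this reaction itself, the barrier is 11.0 kcal/mol. That lies at the lower edge of the span of the card's middle eight tenths, within 0.1 kcal/mol of that end. Estimate and calculation lie 3.0 kcal/mol apart, the estimate too high; on the mean the card errs by 2.1 kcal/mol, so this miss is the larger. Of the two breaking bonds the card counts, in each reaction, the shorter and the longer; at the saddle point, in eight of ten of the card's reactions the shorter breaking bond (C1-N7 here) measures between 1.71 Å and 1.84 Å; the card's estimate is 1.80 Å, the calculated length 1.64 Å; in eight of ten of the card's reactions the longer breaking bond (C5-N4 here) measures between 1.85 Å and 1.97 Å; the card's estimate is 1.88 Å, the calculated length 1.99 Å.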